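The forecaster thought first of the two structures alone. The step as drawn is `CC(=O)N1[CH2:7][CH:8]=[C:2](c2ccc(C)cc2)[CH2:3]1>>CC(=O)n1[cH:7][cH:8][c:2](-c2ccc(C)cc2)[cH:3]1.[H][H]`. What can be read off it? The five-membered ring holds a nitrogen bearing an acetyl group. C3 and C7 flank that nitrogen, and C2 and C8 are joined by the ring double bond. C2 carries a para-tolyl group. H3 stands on C3 and H7 stands on C7. C3-H3 and H7-C7 break, and H7-H3 forms.

The step drawn here, read from left to right, is a loss of dihydrogen from a five-membered ring (a 1,4-elimination across the ring).

What would a step of this kind cost? The forecaster reasoned that two strong carbon-hydrogen bonds must stretch in concert. It reasoned that the new bond between the hydrogens would have to form across the ring. The forecaster concluded that the climb should be costly. It expected the nitrogen lone pair and the aryl group to trim that cost. And what would the saddle point look like? The forecaster expected C3-H3 to be clearly stretched there. It expected H7-H3 to be bonded but still extended. The forecaster judged that bond breaking and bond making would be comparably advanced, and it concluded that the transition state would stand in the middle of the path.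

What has to be known first is the height of the climb. The level is PBE0-D3(BJ)/def2-TZVP//B3LYP-D3(BJ)/def2-SVP in the gas phase, the energies are given in free energy (harmonic, 1 M) and a barrier is counted from the minimum at the reactant end of the path, unless something else is named. Does the medium matter to that height? At B3LYP-D3(BJ)/def2-SVP, in electronic energy, the SMD (solvation model based on density) continuum model of acetonitrile in place of the gas phase moves the barrier, counted from the reactant at its lowest located minimum, by 0.6 kcal/mol: the two values count as about the same. One further medium deserves the same question. At B3LYP-D3(BJ)/def2-SVP, in electronic energy, the SMD (solvation model based on density) continuum model of toluene in place of the gas phase moves the barrier, counted from the reactant at its lowest located minimum, by 0.4 kcal/mol: the two values count as about the same. Does the choice of functional matter? On the geometries optimised at B3LYP-D3(BJ)/def2-SVP, the saddle point's and those of the minima on both sides, the barrier in free energy (harmonic, 1 M) above the minimum at the reactant end of the path in the gas phase comes to 53.1 kcal/mol at B3LYP-D3(BJ)/def2-SVP, 57.1 kcal/mol at M06-2X/6-311+G(d,p), 58.2 kcal/mol at M06-2X/6-31G(d), 57.2 kcal/mol at ωB97X-D/def2-SVP and 52.7 kcal/mol at PBE0-D3(BJ)/def2-TZVP. The blind forecast of 42.0 kcal/mol for the barrier in free energy (harmonic, 1 M) above the minimum at the reactant end of the path at PBE0-D3(BJ)/def2-TZVP//B3LYP-D3(BJ)/def2-SVP in the gas phase turned out 10.7 kcal/mol too low. How do the two ends of the path compare? The calculation gives a reaction energy of 9.3 kcal/mol at PBE0-D3(BJ)/def2-TZVP//B3LYP-D3(BJ)/def2-SVP in the gas phase, in free energy (harmonic, 1 M), between the minima at the two ends of the path.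

Next comes the geometry, and the question of how stretched each bond is at the saddle point. Start with the bond at C3. The reactant has C3-H3 measuring 1.11 Å at the reactant end of the path. The saddle point has C3-H3 measuring 1.50 Å at the transition state. The forecast of 1.48 Å for C3-H3 turned out 0.02 Å too short, which counts as a hit. For the carbon on the other side of the nitrogen, H7-C7 at the transition state, 1.52 Å, and C3-H3, 1.50 Å, are about the same. Now the bond between the two hydrogens. The product end has H7-H3 measuring 0.76 Å at the product end of the path. The saddle point has H7-H3 measuring 1.09 Å at the transition state. The forecast of 0.98 Å for H7-H3 turned out 0.11 Å too short.

Lengths alone leave a question open: how far has each bond come? The charges are IAO charges and the bond orders are of Wiberg's kind, in the IAO basis, at B3LYP-D3(BJ)/def2-SVP. What do the two hydrogens carry on their way out? The reactant has H7 with a charge of 0.14 e at the reactant end of the path, and the saddle point has H7 with a charge of -0.01 e at the transition state. For the other hydrogen, the reactant has H3 with a charge of 0.12 e at the reactant end of the path, and the saddle point has H3 with a charge of 0.00 e at the transition state. What of the ring itself? The saddle point shows a C7-C8 bond order of 1.25, a C2-C3 bond order of 1.20 and a C8-C2 bond order of 1.55. Does the path break into parts? In the calculation, along the path the bonds change in one stage. And the progress of each bond? H7-H3 stands at 41% of its change in bond order at the transition state. H7-C7 stands at 49% of its change in bond order, and C3-H3 stands at 49% of its change in bond order. H7-C7 and C3-H3 are about equally far along at the transition state. The optimised structure also has a synchronicity of 0.94 at the transition state. On average the three forming and breaking bonds stand at 46% of their change in bond order at the transition state. The blind forecast that the transition state would be central holds: this is a central transition state.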